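The forecaster's first thought was that an ylide would add across an alkyne and close a ring. What is drawn supports the bookkeeping: partner A is `[CH2-:5]/[N+:7](C)=[CH:3]/C#N`, which bears C3, C5 and N7, and partner B is `[CH:2]#[C:1]SC`, which bears C1 and C2. The cyano group stands on C3, C5 is a bare methylene end, the methylthio group stands on C1, and C2 bears a hydrogen. C3-C2 forms and C5-C1 forms, and the product `CSC1=C[C@H](C#N)N(C)C1` is a five-membered ring.

How would the two contacts look at the saddle point? The forecaster reasoned that the methylthio group would push electron density toward C2. It thought that the cyano-bearing C3 would be the electrophilic end of the ylide, so that this pair should engage at the closer distance. The forecaster pictured C5 as the nucleophilic end attacking C1, and it expected that contact to stay longer because C1 bears the methylthio group. How high should the climb be? The forecaster argued that alkynes would react less readily than alkenes and that sulfur should help only slightly. It reasoned that a cyano-stabilised ylide would need small distortion, so a barrier of middling height was expected. The forecaster concluded that long forming bonds should place the saddle point near the reactant side.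

What has to be known before any of this is weighed is whether there is one saddle point at all. In the calculation the path has a single stage, and the saddle point carries a single imaginary frequency of 297i cm-1.

Next, the distances. The optimised structure has C3-C2 measuring 2.42 Å at the transition state. The forecast of 2.25 Å for C3-C2 came out 0.17 Å too short. The other contact appears as C5-C1 measuring 2.46 Å. On this second distance, the forecast of 2.55 Å for C5-C1 came out 0.09 Å too long, which counts as a hit.

Distances alone do not tell how much bonding exists, and a definition is needed: by bond order is meant the Wiberg bond order in the IAO basis, by charge the IAO charge, at B3LYP-D3(BJ)/def2-SVP. With that settled, C3-C2 has made 22% of its change in bond order at the transition state, and C5-C1 has made 20% of its change in bond order. The alkyne bond itself keeps a C2-C1 bond order of 2.53. Where on the path does that put the saddle point? The blind forecast that the transition state would be early holds: the saddle point is early.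

What remains is the height, and a convention has to be fixed beforehand: the level is ωB97M-V/def2-TZVP//B3LYP-D3(BJ)/def2-SVP in the gas phase and the energies are given in free energy (harmonic, 1 atm), unless something else is named; a barrier is counted from the complex of the two partners. How much does the answer depend on the functional? Computed several ways, with the saddle point and the minima on both sides kept as optimised at B3LYP-D3(BJ)/def2-SVP, the barrier in free energy (harmonic, 1 atm) above the complex of the two partners in the gas phase comes to 7.0 kcal/mol at B3LYP-D3(BJ)/def2-SVP, 7.9 kcal/mol at M06-2X/6-311+G(d,p), 8.8 kcal/mol at M06-2X/def2-TZVP, 9.3 kcal/mol at ωB97X-D/def2-TZVP and 7.8 kcal/mol at ωB97M-V/def2-TZVP. At the far end of the path stands a -62.8 kcal/mol reaction energy in free energy (harmonic, 1 atm) between the minima at the two ends of the path at ωB97M-V/def2-TZVP//B3LYP-D3(BJ)/def2-SVP in the gas phase. The number to be judged is a barrier of 7.8 kcal/mol in free energy (harmonic, 1 atm) above the complex of the two partners at ωB97M-V/def2-TZVP//B3LYP-D3(BJ)/def2-SVP in the gas phase. As to the height, the blind forecast of 14.0 kcal/mol for the barrier in free energy (harmonic, 1 atm) above the complex of the two partners at ωB97M-V/def2-TZVP//B3LYP-D3(BJ)/def2-SVP in the gas phase came out 6.2 kcal/mol too high.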